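What can you say about this barrier before anything is computed for this molecule? Start with the drawing, as you do in a lecture hall with nothing but chalk. The reactant is `C=[C:5]1[C:6](=O)[NH:7][CH:8]1C`. You see a ring of four atoms: C5, C6, N7 and C8. C5 carries a methylene group outside the ring, C6 carries the oxygen, N7 carries a hydrogen, and C8 carries a methyl group.

Now look at the products, `[H]/[N:7]=[CH:8]/C` and `C=[C:5]=[C:6]=O`. Which bonds have to go? C8-C5 breaks and N7-C6 breaks, and with that the ring falls into two pieces. What becomes of the two ring bonds that stay? C6-C5 rises to a double bond, and C8-N7 rises to a double bond. One fragment keeps N7 and C8 with the methyl group; the other keeps C5 and C6, with the methylene end on one side and the oxygen on the other. The reacting atoms form a ring of four atoms at the transition state, the very four you have just named.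

How high is the climb? To speak of energies you need a convention: the level is ωB97M-V/def2-TZVP//B3LYP-D3(BJ)/def2-SVP in the gas phase and the energies are given in electronic energy, unless something else is named; a barrier is counted from the minimum at the reactant end of the path. For this ring opening the calculation finds a barrier of 75.5 kcal/mol in electronic energy above the minimum at the reactant end of the path at ωB97M-V/def2-TZVP//B3LYP-D3(BJ)/def2-SVP in the gas phase. And where do the two fragments end up? The path closes with a reaction energy of 50.7 kcal/mol in electronic energy between the minima at the two ends of the path at ωB97M-V/def2-TZVP//B3LYP-D3(BJ)/def2-SVP in the gas phase.

Now step back to the opening question and pretend you did not have these two numbers. What could you lean on? A set of related reactions.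

What makes these reactions one class: C8-C5 and N7-C6 break, and C6-C5 and C8-N7 change their bond order; one reactant molecule; the RGD1 data set, computed anew at B3LYP-D3(BJ)/def2-SVP. Nothing else is shared by rule. The numbers of the class are counted over the 40 reactions of this class from the RGD1 data set that we have computed anew, each with a path of our own that joins its two ends.

What does that set offer you as an anchor? It has a median barrier of the class of 51.0 kcal/mol in electronic energy above the minimum at the reactant end of the path. Toward the bottom of the spread you find a 10th-percentile barrier of the class of 37.8 kcal/mol, and the reaction energies come with a median reaction energy of the class of 22.0 kcal/mol in electronic energy.

What does the card say for our molecule? Here is the result: the class card's estimate of 50.1 kcal/mol for the barrier in electronic energy above the minimum at the reactant end of the path at ωB97M-V/def2-TZVP//B3LYP-D3(BJ)/def2-SVP in the gas phase, made without this reaction, came out 25.4 kcal/mol too low. How good is the card at this game over its own set? It carries a mean absolute error of 11.5 kcal/mol for the card's own estimate of the barrier in electronic energy (the median of the other members), each member left out in turn, and for 5% of the members the left-out estimate lies within two kcal/mol of the calculated barrier.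

Last, the geometry of the saddle point. Which distances does the set show for the bond between nitrogen and carbon? You find a median N7-C6 length of 2.20 Å at the transition states of the class and a 90th-percentile N7-C6 length of 2.51 Å. For this reaction the optimised saddle point has lengths of 2.19 Å for C8-C5 and 1.96 Å for N7-C6 at the transition state. How did the card do on the two lengths? For one bond, the class card's estimate of 1.85 Å for C8-C5 at the transition state, made without this reaction, came out 0.34 Å too short. For the other, the class card's estimate of 2.26 Å for N7-C6 at the transition state, made without this reaction, came out 0.30 Å too long.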